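`CO[C@@H]1[C@@H:6]2[CH2:4][CH2:7][C@H:1]12`

Bonds to keep track of: C1-C6, C7-C4, C1-C7 and C4-C6, in this reaction as drawn: `CO[C@@H]1[C@@H:6]2[CH2:4][CH2:7][C@H:1]12>>COC([CH:6]=[CH2:4])[CH:1]=[CH2:7]`. Two carbon-carbon bonds break and two carbon-carbon single bonds become double bonds: this pattern the step shares with the other members of its class, steps that start from one molecule, all from two public data sets, all recomputed at one level. For the class it counts which bonds change and which of them share an atom, nothing else in the molecule; no member has more than 10 non-hydrogen atoms.

The reactant is a bicyclic ether with five ring carbons, one of which carries a methoxy group and one hydrogen. The other four, C1, C6, C4 and C7, are all carbons of a four-membered ring, joined in that sequence, with C7 bonded back to C1. The methoxy carbon is bonded to both C1 and C6, and this closes a three-membered ring, which shares the C1-C6 edge with the four-membered ring. C1 and C6 are the two bridgehead carbons, each with one hydrogen. C4 and C7 are methylene groups, bonded to each other, with C4 on C6 and C7 on C1. C1-C6 and C7-C4 are the two ring bonds that break, and they share no atom. C1-C7 rises to a double bond, and C4-C6 rises to a double bond. The product is an open-chain diene with neither ring left: C1 and C6 are now alkene carbons, each with one hydrogen and a bond to the methoxy carbon, and C4 and C7 are now terminal methylene ends of the two new double bonds.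

Measured from the minimum at the reactant end of the path, the two barriers share one level, B3LYP-D3(BJ)/def2-SVP, which also gave geometries and harmonic frequencies; the gas counts as ideal, 1 atm, 298.15 K; in this class one molecule passes through the saddle point. To the electronic barrier are added the changes in zero-point energy and thermal enthalpy and the entropy term, which is minus the temperature times the change in entropy. In free energy the barrier of this step reads 77.0 kcal/mol, in electronic energy 80.5 kcal/mol: they differ by the correction, -3.5 kcal/mol. The entropy term alone comes to -0.6 kcal/mol: a single molecule keeps its translation and nearly all its rotation on the way to the saddle point. 63 steps of the class are counted: their median correction is -3.3 kcal/mol, and four of five run from -5.0 kcal/mol to -1.7 kcal/mol; this step's correction lies inside that range. Taking 3.3 kcal/mol off the electronic barrier of each of these steps gave the one in free energy to within 1.7 kcal/mol in at least four cases in five: the margin to keep. Here: 77.2 kcal/mol with the median correction, 77.0 kcal/mol by the calculation: 0.2 kcal/mol apart, inside the margin.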